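Study notes on one step, to reread later. Reactant end of the path: two separate molecules, every bond still as on the left of `CC[C:1](C)=[N+:4]=[N-:9].C[C:8]#[C:2]c1ncco1>>CC[C@@:1]1(C)[N:4]=[N:9][C:2](c2ncco2)=[C:8]1C`. As drawn, from left to right, this step is a 1,3-dipolar cycloaddition of a diazo compound to an alkyne.

Reading the left side: C1 carries a methyl group and an ethyl group and is double-bonded to N4. N4 sits in the middle of the chain C1, N4, N9. It bears the formal plus charge, and N9, the terminal nitrogen, bears the formal minus charge. In the other molecule, C8-C2 is the triple bond. C8 carries a methyl group, and C2 carries the ring holding one nitrogen and one oxygen. That ring stays as it is in the drawing.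

Reading the right side: two new bonds have formed, C1-C8 and N9-C2. So the methyl-bearing alkyne carbon ends up on C1, and the ring-bearing alkyne carbon ends up on N9. The product holds a new five-membered ring. Going round it, the atoms are C1, N4, N9, C2, C8. C1-N4 is double on the left and single on the right. C8-C2 is triple on the left and double on the right. C1 now has four neighbours: the methyl carbon, the ethyl carbon, N4 and C8.

Four atoms to watch from here on: C1, C8, N9, C2.

Conventions for these notes: unless something else is named, barriers are counted from the complex of the two partners and given in electronic energy, in the gas phase, at B3LYP-D3(BJ)/def2-SVP. For the bonds, bond orders are Wiberg bond orders in the IAO basis and charges are IAO charges.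

Where does the transition state lie? The transition state lies at 31% of the stretch of the path in which the bonds change. Now C1 against C8 and N9 against C2 at that point: at 31% of the stretch of the path in which the bonds change, the electronic energy at B3LYP-D3(BJ)/def2-SVP in the gas phase is 16.7 kcal/mol above the complex of the two partners, with C1-C8 at 2.26 Å (bond order 0.29), N9-C2 at 2.38 Å (0.21).

How high is that saddle point? The calculation gives a barrier of 16.7 kcal/mol at B3LYP-D3(BJ)/def2-SVP in the gas phase, in electronic energy, above the complex of the two partners. Beside it stands a barrier of 17.0 kcal/mol at ωB97M-V/def2-TZVP//B3LYP-D3(BJ)/def2-SVP in the gas phase, in electronic energy, above the complex of the two partners.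

How far have the two forming bonds come at the saddle point? The two forming bonds have made 24% of their change in bond order at the transition state, on average: by that measure (under 40% early, over 60% late) it is early; where it lies on the way, in per cent of the stretch, is another measure.

Do C1-C8 and N9-C2 change together or one after the other? Along the path N9-C2 lags behind C1-C8. In numbers, C1-C8 reaches half of its change at 44% of the stretch of the path in which the bonds change, and N9-C2 reaches half of its change at 60% of that stretch. The path has a single stage.

Then C1-C8 and N9-C2 once more, close to the end of the stretch: at 99% of the stretch of the path in which the bonds change, the electronic energy at B3LYP-D3(BJ)/def2-SVP in the gas phase is 34.6 kcal/mol below the complex of the two partners, with C1-C8 at 1.55 Å (bond order 0.97), N9-C2 at 1.53 Å (0.99). The point at 99% of that stretch is not the path's end: its energy stands 16.6 kcal/mol above the minimum at the product end of the path. The whole step has a -51.2 kcal/mol reaction energy at B3LYP-D3(BJ)/def2-SVP in the gas phase, in electronic energy, between the minima at the two ends of the path.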